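Which bonds have to be made and broken in `[H]/N=C(\C[CH2:4]C)[C:2](=O)[OH:3]>>[H]/N=C1\C[CH:4](C)[C:2]1=O.[OH2:3]`? You make C4-C2 and O3-H4, and you break C4-H4 and C2-O3. This step is classed by the bonds that change in it: a carbon-carbon bond forms, a hydrogen-oxygen bond forms, a carbon-hydrogen bond breaks and a carbon-oxygen bond breaks; the other members are steps that start from one molecule, taken from two public data sets and computed anew, that share this pattern. Membership goes by the changing bonds and by which of them share an atom, not by what else the molecule bears; the largest member has 10 non-hydrogen atoms.

Look at the reactant, `[H]/N=C(\C[CH2:4]C)[C:2](=O)[OH:3]`. What is it? It is a carboxylic acid whose carboxyl carbon, C2, bears a doubly bonded oxygen, the hydroxyl oxygen O3 with its hydrogen, and a single bond to an imine carbon. That imine carbon carries the imine nitrogen, which has one hydrogen, and a propyl chain. Where is C4 in that chain? It is the middle carbon: a methylene joined to the terminal methyl group and to the methylene on the imine carbon, with H4 as one of its two hydrogens. At the saddle point the reacting atoms C4, C2, O3 and H4 form a ring of four atoms.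

And the products? You get water, `[OH2:3]`, made of O3, its hydrogen and H4. The other product, `[H]/N=C1\C[CH:4](C)[C:2]1=O`, is a ketone with a new ring of four carbons: C2, C4, the methylene and the imine carbon. C4 now bears C2, the methyl group, the ring methylene and one hydrogen.

Geometries from B3LYP-D3(BJ)/def2-SVP; on them electronic energies in the gas phase, barriers from the minimum at the reactant end of the path. At B3LYP-D3(BJ)/def2-SVP this step's barrier is 87.3 kcal/mol, at ωB97M-V/def2-TZVP 88.8 kcal/mol: a move by +1.5 kcal/mol. Among the 37 steps of its class computed alike the median move is +2.1 kcal/mol; between +0.9 kcal/mol and +3.9 kcal/mol lie eight of ten: this step lies inside that span. The barrier at ωB97M-V/def2-TZVP of a next step computed alike is estimated by its barrier at B3LYP-D3(BJ)/def2-SVP with the class's median added, give or take 1.8 kcal/mol: the sum lay that near in eight of ten or more of the steps counted. This step's own barriers, 87.3 kcal/mol at B3LYP-D3(BJ)/def2-SVP and 88.8 kcal/mol at ωB97M-V/def2-TZVP, differ by 1.5 kcal/mol; the class's median added gives a sum of 89.4 kcal/mol, 0.6 kcal/mol away: within the allowance. This step belongs to the 37 steps counted.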